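The question is how high the barrier of the step `COC(=O)[C@@H]1[C@@H](OC)[C@H:1]2[CH:2]=[CH:5][C@@H:8]1[C:7](=O)[O:3]2>>O=[C:7]=[O:3].COC(=O)[C@@H]1[C@@H](OC)[CH:1]=[CH:2][CH:5]=[CH:8]1` stands, how long the two breaking bonds are at the transition state, and where on the path that transition state lies.

The forecaster reasoned at first sight of the structures that the step should release a great deal of energy, since it would yield a very stable linear molecule together with a conjugated diene. As drawn, from left to right, this step is a retro-Diels-Alder loss of carbon dioxide from the bicyclic adduct of a 2-pyrone and an alkene.

The drawing comes next. In the reactant, C1 and C8 are the two bridgeheads of the bicycle, and three bridges join them. One bridge consists of C2 and C5, linked by the only carbon-carbon double bond of the bicycle. The second bridge holds two saturated carbons: the one next to C1 bears the methoxy group, and the one next to C8 bears the ester group. The third bridge is the lactone: C1 is bound to the ring oxygen O3, O3 to the carbonyl carbon C7, and C7 to C8. This third bridge leaves as carbon dioxide, so C8-C7 and C1-O3 break. O3-C7 rises to a double bond in the departing molecule. What stays behind is a ring of six carbons. In that ring C2-C1 and C8-C5 rise to a double bond, and C5-C2 drops to a single bond. The ester group and the methoxy group take no part in the bonds that change as drawn.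

The forecaster assumed that these two groups would exert only a small inductive effect, since it mistakenly pictured them as remote from the breaking bonds, though each sits on a carbon next to a bridgehead. The forecaster concluded that so large a release of energy should keep the barrier down. The forecaster argued that C1-O3 should be the more advanced of the two breaking bonds, since it thought that bond the weaker and the more polar one. It expected C8-C7 to lag somewhat. It pictured both bonds stretched from their normal lengths, with C1-O3 stretched the further. The forecaster inferred that the transition state should come early, with the fragments still within bonding range.

Now the energies. Barriers are counted from the minimum at the reactant end of the path; unless something else is named they are given in electronic energy, in the gas phase, at ωB97M-V/def2-TZVP//B3LYP-D3(BJ)/def2-SVP. The balance of the step comes out as a reaction energy of -6.5 kcal/mol in electronic energy between the minima at the two ends of the path at ωB97M-V/def2-TZVP//B3LYP-D3(BJ)/def2-SVP in the gas phase. The climb itself comes to a barrier of 38.9 kcal/mol in electronic energy above the minimum at the reactant end of the path at ωB97M-V/def2-TZVP//B3LYP-D3(BJ)/def2-SVP in the gas phase. The blind forecast of 30.0 kcal/mol for the barrier in electronic energy above the minimum at the reactant end of the path at ωB97M-V/def2-TZVP//B3LYP-D3(BJ)/def2-SVP in the gas phase came out 8.9 kcal/mol too low.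

The geometry is the next matter. The carbon-carbon bond of the bridge starts from a C8-C7 distance of 1.53 Å at the reactant end of the path. The optimised structure then has a C8-C7 distance of 1.77 Å at the transition state. The forecast of 2.02 Å for C8-C7 came out 0.25 Å too long. Its partner, the carbon-oxygen bond of the bridge, runs from a C1-O3 distance of 1.45 Å at the reactant end of the path to a C1-O3 distance of 2.20 Å at the transition state. The forecast of 2.10 Å for C1-O3 came out 0.10 Å too short, which counts as a hit.

Bonding at the saddle point can be read from the electron distribution. By bond order is meant the Wiberg bond order in the IAO basis, by charge the IAO charge, at B3LYP-D3(BJ)/def2-SVP. Between the two breaking bonds, the bond order of C8-C7 at the transition state, 0.61, is larger than that of C1-O3, 0.27. The ring carries a C2-C1 bond order of 1.43 at the transition state, a C8-C5 bond order of 1.26 and a C5-C2 bond order of 1.46. The departing fragment has an O3-C7 bond order of 1.50. The ring oxygen carries -0.34 e on O3 at the reactant end of the path and then -0.44 e on O3 at the transition state. Its bridgehead neighbour carries 0.06 e on C1 at the reactant end of the path and then 0.05 e on C1 at the transition state.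

Next comes the course of the reaction. The path runs in one stage. As for the progress of each bond, C8-C7 has made 35% of its change in bond order at the transition state, while C1-O3 has made 71% of its change in bond order. Comparing the two, at the transition state, C8-C7 is less advanced than C1-O3. On average the two breaking bonds stand at 53% of their change in bond order at the transition state.

That leaves the place of the transition state on the path. The blind forecast that the transition state would be early does not hold: this is a central transition state.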